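What sits at the reacting atoms, read straight off the drawing: `CC[C:3](=[O:5])/[CH:9]=[C:1](/C)[O:6][C:8](=O)N(C)C>>CC/[C:3]([O:5][C:8](=O)N(C)C)=[CH:9]/[C:1](C)=[O:6]`. The step drawn here, read from left to right, is a 1,5-shift of an acyl group between the two oxygens of an enol ester of a 1,3-dicarbonyl compound.

Left side to begin with. The reactant is an open chain with no ring anywhere. C3 is a ketone carbon: it carries an ethyl group, a double bond to O5 and a single bond to C9. C9 bears one hydrogen and is double-bonded to C1. C1 carries a methyl group and a single bond to O6, so this is the enol end of the chain. O6 is the ester oxygen, and it links C1 to C8. C8 is the carbon of the acyl group: besides O6 it bears a doubly bonded oxygen of its own and a nitrogen with two methyl groups, so the group on O6 is a dimethylcarbamoyl group and the reactant is a carbamate. The carbonyl oxygen on C8 and the nitrogen carry no labels, and C8 keeps both of them on the right side of the arrow.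

Now the changes. One bond forms, O5-C8, and one breaks, O6-C8. Four further bonds change order between the two drawings, all of them along the chain from O5 through C3, C9 and C1 to O6. O5-C3 drops to a single bond. C3-C9 rises to a double bond. C9-C1 drops to a single bond. C1-O6 rises to a double bond.

What is new in the product: an enol ester with the dimethylcarbamoyl group on O5, at the ethyl end of the chain, and a methyl ketone at C1.

Both barriers count from the reactant at its lowest located minimum, at B3LYP-D3(BJ)/def2-SVP, with geometries and harmonic frequencies of that level, as an ideal gas at 298.15 K and 1 atm; in this class one molecule passes through the saddle point. From electronic to Gibbs free energy a barrier adds three changes: zero-point energy, thermal enthalpy, and entropy times minus the temperature. In electronic energy 21.2 kcal/mol, in free energy 20.8 kcal/mol: this reaction's correction comes to -0.4 kcal/mol. 213 reactions of the class are counted: their median correction is +0.7 kcal/mol, and four of five run from -0.2 kcal/mol to +1.6 kcal/mol; here it lies under that range. A margin of 0.9 kcal/mol around the electronic barrier plus 0.7 kcal/mol took in at least four in five of these reactions: keep it for a further reaction. For this reaction the sum is 21.9 kcal/mol, the computed barrier 20.8 kcal/mol: a gap of 1.1 kcal/mol, outside the margin.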